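`[BH3-:3][NH3+:8].Brc1ccc([C:1](C2CC2)=[O:7])cc1`

What sits at the reacting atoms as drawn? The carbonyl carbon C1 bears a cyclopropyl ring and a benzene ring with bromine para to C1, and O7 is its carbonyl oxygen. In the partner, boron B3 is joined to nitrogen N8. B3 bears H3 and two further hydrogens and has a formal negative charge; N8 bears H8 and two further hydrogens and has a formal positive charge. The reaction as drawn is `[BH3-:3][NH3+:8].Brc1ccc([C:1](C2CC2)=[O:7])cc1>>[BH2:3][NH2:8].Brc1ccc([C@@H:1](C2CC2)[OH:7])cc1`.

As drawn, from left to right, this step is a transfer of two hydrogens from an amine borane to a carbonyl group.

Which bonds change? H3 starts on boron: B3-H3 breaks and H3-C1 forms. H8 starts on nitrogen: H8-N8 breaks and H8-O7 forms. Between the two reacting atoms of the ketone, C1-O7 drops to a single bond.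

What is new in the products? O7 is now a hydroxyl oxygen, and C1, with four different groups, is a stereocentre. B3 and N8 each bear two hydrogens and are drawn uncharged.

In this class two molecules meet at the saddle point; level, geometries and harmonic frequencies: B3LYP-D3(BJ)/def2-SVP, gas phase; both barriers count from the separated molecules. A barrier with zero-point energy is the electronic barrier plus the change in the energy that vibrations retain at absolute zero. In electronic energy the barrier is 3.3 kcal/mol, with zero-point energy 2.0 kcal/mol: this step's correction comes to -1.3 kcal/mol. Among 39 steps of this class the correction runs from -1.5 kcal/mol to -0.5 kcal/mol in four cases of five, with -1.1 kcal/mol as its median; the step told here lies inside that range. Taking 1.1 kcal/mol off the electronic barrier of each of these steps gave the one with zero-point energy to within 0.6 kcal/mol in at least four cases in five: the margin to keep. What the median correction gives here, 2.2 kcal/mol, misses the computed 2.0 kcal/mol by 0.2 kcal/mol: inside the margin.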